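Start with the groups on the reacting atoms in `CC[C@H:1]1[CH2:9][C:7](OC)=[N:2]1>>CC/[CH:1]=[N:2]/[C:7](OC)=[CH2:9]`. C1 carries an ethyl group and one hydrogen and is the drawn stereocentre, C9 is a plain methylene with two hydrogens, C7 carries a methoxy group, and N2 carries no substituent at all. The step drawn here, read from left to right, is a four-electron ring opening of a 1-azetine.

Now the reactant on its own, `CC[C@H:1]1[CH2:9][C:7](OC)=[N:2]1`. It is a four-membered ring, and going round it the connections run C1 to C9, C9 to C7, C7 to N2, and N2 back to C1. The ring holds one double bond, between C7 and N2. C1 and C7 are the two ring atoms with a group other than hydrogen on them, and each of them is bonded to both N2 and C9.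

The product, `[CH2:9]=[C:7](/[N:2]=[CH:1]/CC)OC`, has no ring. It is an open chain, an isomer of the reactant, with the four atoms in the row C1, N2, C7, C9 and two double bonds in that row. One end of the row is C1, bearing the ethyl group and its hydrogen. The other end is C9, now a terminal methylene. The methoxy group stays on C7, an inner atom of the row.

Bond by bond: C9-C1 breaks, and the ring opens at that bond. It is the one bond that goes, and it joins the ethyl-bearing carbon to the methylene. C7-N2 drops to a single bond. C9-C7 rises to a double bond. N2-C1 rises to a double bond.

Atom by atom, the same change reads like this. N2 has C1 and C7 as neighbours on both sides of the arrow, and its double-bond partner switches from C7 to C1. C7 keeps N2, C9 and the methoxy oxygen as neighbours, and its double-bond partner switches from N2 to C9. C9 keeps its two hydrogens and C7. C1 keeps N2, the ethyl group and its hydrogen, and as a doubly bonded carbon with three neighbours it is a stereocentre no longer. Every hydrogen stays on its carbon, and the ethyl and methoxy groups come through unchanged.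

How far a bond has come means the share that it has made of its change in Wiberg bond order between the path's two ends; energies are electronic, at B3LYP-D3(BJ)/def2-SVP, in the gas phase, counted from the minimum at the reactant end of the path. The step has a barrier of 34.2 kcal/mol and a reaction energy of +2.9 kcal/mol. At the saddle point C9-C1 measures 2.18 Å (bond order 0.54). The 284 steps of its class, computed alike, have a median of 46% for how far the breaking bond has come at the saddle point, and eight of ten lie between 44% and 50%; here it is 48%: this step lies inside that span. These steps split at their median reaction energy, -6.2 kcal/mol: the more downhill half has its saddle points at a median of 45%, the other half at 47%: in this class the bonds have come less far at the saddle points of the more downhill steps; this step is of the less downhill half. Beside two other classes computed alike, from the most downhill on, each with its median reaction energy and the median of how far the bonds have come at its saddle points: 410 steps of the kind a 1,3-dipolar cycloaddition of a nitrile sulfide to an alkene: -33.6 kcal/mol, 27%; 162 steps of the kind a [3,3]-sigmatropic rearrangement of an allylic cyanate or thiocyanate to an isocyanate or isothiocyanate: -29.8 kcal/mol, 38%; this step's own class, 284 steps: -6.2 kcal/mol, 46%. In this step's class the bonds have come within 4 points of the class's median in eight of ten or more of the steps: so much to allow for on a next step of the class; less far the more downhill that next step is. At the more reliable ωB97M-V/def2-TZVP the median reaction energy for the 1,3-dipolar cycloaddition of a nitrile sulfide to an alkene would be about -44 kcal/mol in place of -33.6 kcal/mol.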